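`[Cl:5][C:9][Cl:2].FC(F)C[C:1]#[CH:4]>>FC(F)C[C:1]1=[CH:4][C:9]1([Cl:5])[Cl:2]`

`[Cl:5][C:9][Cl:2].C[Si](C)(C)CC[C:1]#[CH:4]>>C[Si](C)(C)CC[C:1]1=[CH:4][C:9]1([Cl:5])[Cl:2]`

One class holds both reactions shown: taken from left to right as drawn, either one is an addition of a singlet carbene to an alkyne (a cyclopropene forms).

One group separates the two cases: the difluoromethyl member carries a difluoromethyl group at the position where the (trimethylsilyl)methyl member carries a (trimethylsilyl)methyl group. The left-hand side of each reaction holds two separate molecules, dichlorocarbene and a terminal alkyne. In the carbene, the carbon C9 bears two chlorine atoms and has no other bond. In the alkyne, C1 and C4 share a triple bond; C4 carries a hydrogen and C1 carries the chain with the changed group. The right-hand side of each reaction holds one molecule, a cyclopropene, with a three-membered ring. C1, C4 and C9 are the atoms of that ring. Two bonds stand on the right-hand side that are absent from the left-hand side: C9-C4 and C9-C1. As drawn, no bond is gone, and C4-C1 is a triple bond on the left-hand side and a double bond on the right-hand side. The changed group stands further off from these atoms, on both sides and in both members: a single methylene carbon lies between the group and C1.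

Neither the level nor the medium changes: each number is a reaction energy at B3LYP-D3(BJ)/def2-SVP in the gas phase; the same structures, optimised at B3LYP-D3(BJ)/def2-SVP, are used for both kinds of energy, and the harmonic frequencies come from that level; a reaction energy is, for both members, the difference between the separate, relaxed molecules of the two sides, left-hand side subtracted from right-hand side; lower means further towards the negative; at 1.0 kcal/mol or less apart, two reaction energies are too close to call; the conditions behind a free energy are an ideal gas at 1 atm for each molecule, and 298.15 K; where two molecules become one, the free motion of two is traded for vibration in one, and the entropy so lost puts the reaction energy in free energy above the electronic one.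

Taken in electronic energy, the reaction energy is -71.7 kcal/mol in the difluoromethyl member's case and -74.5 kcal/mol in the (trimethylsilyl)methyl member's: the (trimethylsilyl)methyl member is lower in reaction energy by 2.8 kcal/mol.

The difluoromethyl member has a reaction energy of -56.3 kcal/mol in free energy, the (trimethylsilyl)methyl member one of -57.4 kcal/mol; the two differ by 1.1 kcal/mol, with the (trimethylsilyl)methyl member the lower.

Subtracting the difluoromethyl member's reaction energy from the (trimethylsilyl)methyl member's gives the energy of a formal exchange: the (trimethylsilyl)methyl member's reaction forwards, the difluoromethyl member's backwards.

From electronic energy to free energy, +15.4 kcal/mol is the shift of the difluoromethyl member's reaction energy and +17.1 kcal/mol that of the (trimethylsilyl)methyl member's; the difference between the two changes by 1.7 kcal/mol, from -2.8 kcal/mol to -1.1 kcal/mol.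

From 135 reactions of this class 177 pairs were formed and counted: a pair's difference changes by a median of 0.5 kcal/mol, against 15.8 kcal/mol for a reaction energy alone, both as sizes; in eight pairs out of ten the change is 1.0 kcal/mol or less; for the 79 pairs that can be ranked in electronic energy, the ranking in free energy is the same in 53, reversed in none and too close to call in 26; this pair was itself counted.

In the case of one more pair from this class, the difference in free energy can be put equal to the one in electronic energy, a rule that is off by 1.0 kcal/mol or less eight times out of ten; of the 79 ranked pairs the ranking survives in 53; one reaction energy alone shifts by 15.8 kcal/mol in the median, at least double the 0.5 kcal/mol of a difference; the counts compare one setting with the other and give no verdict on the harmonic treatment.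

In this pair the difference changes by 1.7 kcal/mol, outside the rule's 1.0 kcal/mol; in electronic energy as in free energy, the lower reaction energy belongs to the (trimethylsilyl)methyl member.

How often such an estimate holds was counted on some computed cases of the class; for further cases it may hold less often.

On the same geometries the more reliable ωB97M-V/def2-TZVP gives electronic reaction energies of -66.3 kcal/mol for the difluoromethyl member and -67.5 kcal/mol for the (trimethylsilyl)methyl member. In free energy, by the same corrections as above, they become -50.9 kcal/mol for the difluoromethyl member and -50.4 kcal/mol for the (trimethylsilyl)methyl member, so there the two reaction energies are too close to rank.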